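Start from the drawing and the groups on the reacting atoms: `C/[CH:8]=[CH:7]/[CH:9]=[CH2:4].O=C1OCC[C:3]1=[CH2:6]>>C[C@@H:8]1[CH:7]=[CH:9][CH2:4][C@@:3]2(CCOC2=O)[CH2:6]1`. C8 carries a methyl group, C4 is a bare methylene end, and C7 and C9 are the inner carbons of the diene, each bearing only hydrogen. C3 sits in a five-membered lactone ring, right next to the carbonyl carbon, and carries the methylene C6. Two bonds form, C4-C3 and C8-C6, which closes a six-membered carbon ring, and C3 becomes a spiro centre shared with the lactone. C9-C7 rises to a double bond, while C4-C9, C7-C8 and C3-C6 each drop to a single bond.

The step drawn here, read from left to right, is a Diels-Alder reaction.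

The forecaster reasoned that the ester group should activate the alkene and that the methyl on C8 should add a slight donor effect. It reasoned that the quaternary centre forming at C3 would push the barrier back up somewhat. The forecaster expected the conversion of pi bonds into sigma bonds to be strongly exothermic and the new spiro centre to reduce that slightly.

Now the energies. Energies are given in electronic energy at ωB97M-V/def2-TZVP//B3LYP-D3(BJ)/def2-SVP in the gas phase and a barrier is counted from the separated molecules, unless something else is named. The transition state computed for this step is the endo one; the exo one lies lower in energy. The calculation arrives at a barrier that comes to 18.4 kcal/mol above the separated molecules, in electronic energy at ωB97M-V/def2-TZVP//B3LYP-D3(BJ)/def2-SVP in the gas phase. The blind forecast of 18.0 kcal/mol for the barrier in electronic energy above the separated molecules at ωB97M-V/def2-TZVP//B3LYP-D3(BJ)/def2-SVP in the gas phase was 0.4 kcal/mol too low, which counts as a hit.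

Where does the count start? The two partners also form a complex, and from there the same saddle point has a barrier that comes to 21.8 kcal/mol above the complex of the two partners, in electronic energy at ωB97M-V/def2-TZVP//B3LYP-D3(BJ)/def2-SVP in the gas phase. Counted from the complex of the two partners the barrier in electronic energy at B3LYP-D3(BJ)/def2-SVP in the gas phase is 5.3 kcal/mol higher than counted from the separated molecules. One caution: in a basis of this size each partner borrows the other's basis functions once the two are close, which lowers the complex and the transition state by a few kcal/mol against the separated molecules (basis-set superposition).

Next question: what do the same geometries give at other levels? One set of structures, the saddle point and the minima on both sides as optimised at B3LYP-D3(BJ)/def2-SVP, gives a barrier in electronic energy above the separated molecules in the gas phase of 12.0 kcal/mol at B3LYP-D3(BJ)/def2-SVP, 23.1 kcal/mol at B3LYP/6-31G(d), 11.9 kcal/mol at B3LYP-D3(BJ)/6-31G(d), 14.2 kcal/mol at M06-2X/6-31G(d) and 18.4 kcal/mol at ωB97M-V/def2-TZVP. Three shifts against the geometry's own level are worth keeping. For the first of them, set against B3LYP-D3(BJ)/def2-SVP, B3LYP/6-31G(d)//B3LYP-D3(BJ)/def2-SVP raises the barrier, counted from the separated molecules, by 11.1 kcal/mol; both barriers are in electronic energy in the gas phase. Then, set against B3LYP-D3(BJ)/def2-SVP, B3LYP-D3(BJ)/6-31G(d)//B3LYP-D3(BJ)/def2-SVP moves the barrier, counted from the separated molecules, by 0.1 kcal/mol: the two values count as about the same; both barriers are in electronic energy in the gas phase. Lastly, set against B3LYP-D3(BJ)/def2-SVP, M06-2X/6-31G(d)//B3LYP-D3(BJ)/def2-SVP raises the barrier, counted from the separated molecules, by 2.2 kcal/mol; both barriers are in electronic energy in the gas phase.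

Solvent comes at the end of this list. For acetonitrile, at B3LYP-D3(BJ)/def2-SVP, in electronic energy, a conductor-like polarizable continuum model of acetonitrile in place of the gas phase moves the barrier, counted from the separated molecules, by 0.3 kcal/mol: the two values count as about the same, and at B3LYP-D3(BJ)/def2-SVP, in electronic energy, the SMD (solvation model based on density) continuum model of acetonitrile in place of the gas phase moves the barrier, counted from the separated molecules, by 0.1 kcal/mol: the two values count as about the same. For toluene, at B3LYP-D3(BJ)/def2-SVP, in electronic energy, a conductor-like polarizable continuum model of toluene in place of the gas phase moves the barrier, counted from the separated molecules, by 0.1 kcal/mol: the two values count as about the same, and at B3LYP-D3(BJ)/def2-SVP, in electronic energy, the SMD (solvation model based on density) continuum model of toluene in place of the gas phase moves the barrier, counted from the separated molecules, by 0.5 kcal/mol: the two values count as about the same.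

Where does the step lead? It leads to a -46.6 kcal/mol reaction energy between the separate, relaxed molecules of the two sides, in electronic energy at ωB97M-V/def2-TZVP//B3LYP-D3(BJ)/def2-SVP in the gas phase. The blind forecast of -40.0 kcal/mol for the reaction energy in electronic energy between the separate, relaxed molecules of the two sides at ωB97M-V/def2-TZVP//B3LYP-D3(BJ)/def2-SVP in the gas phase was 6.6 kcal/mol too high. The path ends on a -37.0 kcal/mol reaction energy between the minima at the two ends of the path, in electronic energy at ωB97M-V/def2-TZVP//B3LYP-D3(BJ)/def2-SVP in the gas phase. The geometry's own level shows a -32.6 kcal/mol reaction energy between the minima at the two ends of the path, in electronic energy at B3LYP-D3(BJ)/def2-SVP in the gas phase.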